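The forecaster could see the structures and the list of bonds that change, and it could see no number of the calculation. The reaction as drawn is `C[CH:1](N)[C:8](C)(N)[O:6][C:2](N)=O>>C[C:8](N)=[O:6].C[CH:1](N)[C:2](N)=O`. In the reactant, C8 carries a methyl group, an amino group, the oxygen O6 and C1. C1 carries a methyl group, an amino group and a hydrogen. O6 links C8 to C2, and C2 also bears an amino group and a carbonyl oxygen. Two molecules leave this step: `C[C:8](N)=[O:6]`, built around C8 and O6, and `C[CH:1](N)[C:2](N)=O`, in which C1 is bonded to C2. Two bonds break, C1-C8 and C2-O6, and one forms, C1-C2, while C8-O6 rises to a double bond. The reacting atoms form a ring of four atoms at the transition state. So C1 is handed from C8 to C2, and O6 stays on C8 as the new carbonyl oxygen.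

The forecaster reasoned that a shift of this kind would be hard to carry out. It argued that C1 would have to keep contact with C8 and C2 at once, through a four-centre arrangement with poor orbital overlap. It thought that a charge-separated detour would offer no cheap way round. The forecaster expected the amino groups on C8, C2 and C1 to help somewhat. It thought that the nitrogen and the carbonyl oxygen on C2 would make that carbon a reasonable acceptor for the incoming carbon, but it was mistaken about the nitrogen, a π donor that makes a carbonyl carbon less electrophilic. The forecaster judged that the four-centre geometry would remain the main cost. At the transition state both breaking bonds should be stretched but unsevered. The forecaster expected C1-C8 to be the longer of the two, since C2-O6 would be shorter to begin with. The forecaster concluded that with both breaks at a like stage and the new bond still long the transition state would be central.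

Now to the height of the path. Barriers are counted from the minimum at the reactant end of the path; unless something else is named they are given in electronic energy, in the gas phase, at ωB97M-V/def2-TZVP//B3LYP-D3(BJ)/def2-SVP. On the computed path, the barrier in electronic energy above the minimum at the reactant end of the path in the gas phase, always with the saddle point and the minima on both sides as optimised at B3LYP-D3(BJ)/def2-SVP, comes to 78.6 kcal/mol at B3LYP-D3(BJ)/def2-SVP, 83.1 kcal/mol at M06-2X/def2-TZVP and 83.7 kcal/mol at ωB97M-V/def2-TZVP. The blind forecast of 45.0 kcal/mol for the barrier in electronic energy above the minimum at the reactant end of the path at ωB97M-V/def2-TZVP//B3LYP-D3(BJ)/def2-SVP in the gas phase was 38.7 kcal/mol too low. The step as a whole comes with a reaction energy in electronic energy between the minima at the two ends of the path at ωB97M-V/def2-TZVP//B3LYP-D3(BJ)/def2-SVP in the gas phase that comes to -11.2 kcal/mol.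

The saddle point has a single imaginary frequency of 563i cm-1. Take the bond between C1 and C8 next. The optimised structures show a C1-C8 distance of 1.57 Å at the reactant end of the path and a C1-C8 distance of 2.59 Å at the transition state. The forecast of 2.10 Å for C1-C8 was 0.49 Å too short. The carbon-oxygen bond C2-O6 comes with a C2-O6 distance of 1.34 Å at the reactant end of the path and a C2-O6 distance of 1.54 Å at the transition state. The forecast of 1.90 Å for C2-O6 was 0.36 Å too long. For the new bond, the geometry has a C1-C2 distance of 2.11 Å and a C1-C2 distance of 1.54 Å at the product end of the path.

By bond order is meant the Wiberg bond order in the IAO basis, by charge the IAO charge, at B3LYP-D3(BJ)/def2-SVP. C1 shows a charge of 0.00 e on C1 at the reactant end of the path and a charge of -0.12 e on C1 at the transition state. C8 shows a charge of 0.31 e on C8 at the reactant end of the path and a charge of 0.42 e on C8 at the transition state. At the saddle point the two breaking bonds have a C1-C8 bond order of 0.17 and a C2-O6 bond order of 0.66. The new bond has a C1-C2 bond order of 0.41, and the oxygen on C8 is held with a C8-O6 bond order of 1.12.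

How far has each bond come? C1-C8 stands at 82% of its change in bond order, C2-O6 stands at 38% of its change in bond order and C1-C2 stands at 45% of its change in bond order. The forecaster had expected both breaks to be at a like stage, but C1-C8 is well ahead of C2-O6. Along the path the bonds change in one stage, and along the path C1-C8 changes before C2-O6. The three forming and breaking bonds have made 55% of their change in bond order on average at the transition state. The blind forecast that the transition state would be central holds: the transition state is central.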